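Four groups sit on the reacting atoms of `C/[N+:3]([O-:1])=[CH:4]/c1ccc(F)cc1.C/[CH:7]=[CH:2]/C=O>>C[N:3]1[O:1][C@H:2](C=O)[C@@H:7](C)[C@H:4]1c1ccc(F)cc1`: a methyl group on N3, a phenyl ring on C4 with a fluorine atom opposite its point of attachment, a second methyl group on C7, and a formyl group on C2.

The step drawn here, read from left to right, is a 1,3-dipolar cycloaddition of a nitrone to an alkene.

What are the two molecules on the left? The nitrone `C/[N+:3]([O-:1])=[CH:4]/c1ccc(F)cc1` is built around the chain O1, N3, C4. O1 is singly bonded to N3 and carries the negative formal charge, N3 carries the positive one, and C4-N3 is a double bond. The methyl group and the phenyl ring stand on opposite sides of that double bond. The alkene `C/[CH:7]=[CH:2]/C=O` has C7-C2 as its double bond, again with its two groups on opposite sides. The carbonyl carbon is joined directly to C2, so one single bond separates the two double bonds.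

What stands on the right? The product `C[N:3]1[O:1][C@H:2](C=O)[C@@H:7](C)[C@H:4]1c1ccc(F)cc1` is one molecule, with a saturated five-membered ring that runs N3, O1, C2, C7, C4 and back to N3. It carries no formal charges. C2, C7 and C4 are stereocentres, each drawn with a defined configuration.

Which bonds differ between the two sides? C4-C7 is a new bond, joining the former nitrone carbon to the alkene carbon that bears the methyl group. O1-C2 is a new bond, joining the nitrone oxygen to the alkene carbon that bears the formyl group. C4-N3 drops to a single bond, and C7-C2 drops to a single bond.

All energies are electronic energies in the gas phase; a reaction energy is the difference between the separate, relaxed molecules of the two sides; both levels are run on one set of geometries, from B3LYP-D3(BJ)/def2-SVP.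

From B3LYP/def2-SVP to B3LYP-D3(BJ)/def2-SVP this step's reaction energy goes from -8.7 kcal/mol to -18.3 kcal/mol; the shift is -9.6 kcal/mol.

Over 482 counted steps of this class, the median shift is -7.4 kcal/mol, with eight of ten between -9.0 kcal/mol and -6.1 kcal/mol; this step, one of those counted, lies under that span.

With a further step of this class in hand, its reaction energy at B3LYP/def2-SVP less 7.4 kcal/mol stands for the one at B3LYP-D3(BJ)/def2-SVP, with a margin of 1.6 kcal/mol, as far as that span reaches from the median; the margin tells how well the one level can stand in for the other in this class, not how accurate either is.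

For this step the rule yields -8.7 kcal/mol less 7.4 kcal/mol, that is -16.1 kcal/mol, where B3LYP-D3(BJ)/def2-SVP gives -18.3 kcal/mol, a gap of 2.2 kcal/mol, outside the margin.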